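What can I read from the two sides of this step, and what does the calculation add for a further step of the same kind?

Start with the groups at the reacting atoms in the drawing: `C/[N:3]=[CH:8]/[CH:4]=[CH:6]\[O:1][C:9](=O)c1ccccc1Cl>>C[N:3](/[CH:8]=[CH:4]\[CH:6]=[O:1])[C:9](=O)c1ccccc1Cl`. As drawn, from left to right, this step is a 1,5-shift of an acyl group from oxygen to nitrogen.

The molecule on the left is an open chain with a different function at each end. One end is an imine: N3 carries a methyl group and is double-bonded to C8. The other end is an enol ester: O1 stands on C6, one carbon of the double bond C4-C6, and O1 also holds the acyl carbon C9. C9 carries its carbonyl oxygen and a benzene ring, and that ring has a chlorine ortho to C9. N3 and O1 are the two ends of a chain of five atoms: N3, C8, C4, C6, O1.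

The molecule on the right is again one open chain, with an amide at one end and an aldehyde at the other. N3 is now a tertiary amide nitrogen, bearing the methyl group, C8 and C9. C6 and O1 make up the aldehyde group.

One bond is new on the product side, N3-C9, and one is gone, O1-C9. Along the chain the drawing changes at every link: N3-C8 drops to a single bond, C8-C4 rises to a double bond, C4-C6 drops to a single bond, and C6-O1 rises to a double bond.

The geometries, the harmonic frequencies and the energies all come from one level, B3LYP-D3(BJ)/def2-SVP in the gas phase; the two reaction energies told here are taken between the reactant and the product, each at its lowest located minimum, as the product side's energy less the reactant side's; the class is one in which one molecule becomes another; 298.15 K, every species an ideal gas at 1 atm. The correction of this step is +1.3 kcal/mol: its reaction energy is -9.0 kcal/mol in electronic energy and -7.7 kcal/mol in free energy. The entropy term alone comes to +0.6 kcal/mol: as many molecules leave as entered, and what changes is mostly vibration; zero-point energy and thermal enthalpy make up the other +0.7 kcal/mol of the correction. Over 14,077 computed steps of every class in which one molecule becomes another (up to 26 non-hydrogen atoms), around a median of 0.0 kcal/mol, four in five of the corrections lie from -1.7 kcal/mol to +2.8 kcal/mol; for any such step of a class not counted here the electronic reaction energy stands as the estimate; margin 2.8 kcal/mol. The 156 steps counted for this class have their median correction at +1.4 kcal/mol, and four in five of the corrections lie between +0.5 kcal/mol and +2.4 kcal/mol; the step told here stands inside that range. The reaction energy in free energy of a further step of this class is estimated by its electronic reaction energy plus 1.4 kcal/mol, the margin being 1.0 kcal/mol, that range's farthest reach from its median; such a margin covers the correction alone and says nothing of how accurate either reaction energy is. This step by the coarser rule: -9.0 kcal/mol unchanged, against -7.7 kcal/mol from the calculation, a gap of 1.3 kcal/mol, inside that rule's margin of 2.8 kcal/mol. The class's rule yields -9.0 kcal/mol plus 1.4 kcal/mol, that is -7.6 kcal/mol, and leaves 0.1 kcal/mol to the computed -7.7 kcal/mol: inside the class's margin of 1.0 kcal/mol; on this step the class's rule is the closer of the two.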